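I read the drawn structures before anything else. The methyl member is `C=[C:9](C)[C:5](C)=[C:6](N)[NH2:1]`. The hydrogen member is `C=[CH:9][C:5](C)=[C:6](N)[NH2:1]`. In both, C6 bears two amino groups, and N1 is the nitrogen of one of them. C5 bears a methyl group and is double-bonded to C6. C9 is bonded to C5 and carries a terminal methylene group. The one change sits on C9 itself: a methyl group in one member, a hydrogen in the other.

Next, which bonds change? C9-N1 forms. C5-C9 breaks. C6-N1 breaks. The reacting atoms make a ring of four atoms at the transition state. The products are `CC#CN` with `C=[C:9](C)[NH2:1]` for the methyl member, and `C=[CH:9][NH2:1]` takes the place of the latter for the hydrogen member. C9 takes on one bond and gives up another, so the varied group sits directly on a reacting atom.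

What would one expect from that alone? The forecaster reasoned that C9 would have to carry a partly made bond and a partly broken bond at once in a compact ring. It thought that a methyl group there would press against the neighbouring groups on C6 and C5. The forecaster judged that the charge on C9 should change little, so that electronic help from the methyl group would be weak. It therefore expected the hydrogen member to have the lower barrier, by a narrow gap.

Now I need energies, and their convention comes with them: the level is B3LYP-D3/TZVP in the gas phase and the energies are given in electronic energy, unless something else is named; a barrier is counted from the reactant as the data set optimised it on its own. The energies are the RGD1 data set's own, at B3LYP-D3/TZVP; the set assigned each saddle point to its reaction with a trained classifier and reports no path followed from any of them at a DFT level; bond orders and charges are ours, at B3LYP-D3(BJ)/def2-SVP on the data set's geometries.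

On the two barriers: the blind forecast that the hydrogen member would have the lower barrier does not hold: the barrier in electronic energy at B3LYP-D3/TZVP in the gas phase (above the reactant as the data set optimised it on its own) for the methyl member, 93.3 kcal/mol, is lower than that for the hydrogen member, 98.0 kcal/mol. From one member to the other, the calculation gives that the barrier in electronic energy at B3LYP-D3/TZVP in the gas phase (above the reactant as the data set optimised it on its own) of the methyl member lies 4.7 kcal/mol below that of the hydrogen member.

Now I set the two saddle points side by side. A word on the measure: bond orders are Wiberg bond orders in the IAO basis, at B3LYP-D3(BJ)/def2-SVP on the data set's geometries. The varied group stands on C9. I take the new bond to nitrogen at that carbon: the share of its change in bond order that N1-C9 has made at the transition state of the hydrogen member, 73%, and the share of its change in bond order that C9-N1 has made at the transition state of the methyl member, 74%, are about the same. In length, N1-C9 at the transition state of the hydrogen member, 1.53 Å, and C9-N1 at the transition state of the methyl member, 1.54 Å, are about the same.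

Then the other bond at C9, the one to C5: the share of its change in bond order that C5-C9 has made at the transition state of the hydrogen member, 58%, and that at the transition state of the methyl member, 60%, are about the same. In length, C5-C9 at the transition state of the hydrogen member, 2.06 Å, and that bond at the transition state of the methyl member, 2.06 Å, are about the same.

Then the bond one atom removed from the change: the share of its change in bond order that C6-N1 has made at the transition state of the hydrogen member, 28%, and that at the transition state of the methyl member, 27%, are about the same. In length, C6-N1 at the transition state of the hydrogen member, 1.54 Å, and that bond at the transition state of the methyl member, 1.53 Å, are about the same.

Within each member I compare the bonds at the one saddle point. At the transition state of the methyl member, C6-N1 is less advanced than C9-N1, and at the transition state of the methyl member, C6-N1 is less advanced than C5-C9. N1-C9 is further along than C6-N1 at the transition state of the hydrogen member, and at the transition state of the hydrogen member, C5-C9 is less advanced than N1-C9. On position, the transition state is central in both members.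

What about the product side? The calculation gives that the reaction energy in electronic energy at B3LYP-D3/TZVP in the gas phase (between the molecules of the two sides, each as the data set optimised it on its own) for the methyl member, 38.8 kcal/mol, is lower than that for the hydrogen member, 44.6 kcal/mol.

On the size of the gap: the blind forecast of 1.5 kcal/mol for the gap by which the hydrogen member would lie below the other, both barriers taken in electronic energy at B3LYP-D3/TZVP in the gas phase (above the reactant as the data set optimised it on its own), came out 6.2 kcal/mol too large.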